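Which bonds have to be made and broken in `CCC(=O)[C:4]1=[CH:2][CH:5]=[CH:8][CH2:10][S:6](=O)(=O)[CH2:9]1>>CCC(=O)[C:4](/[CH:2]=[CH:5]\[CH:8]=[CH2:10])=[CH2:9].O=[S:6]=O`?

C10-S6 and C9-S6 have to be broken, and C10-C8, C5-C2 and C4-C9 each rise to a double bond. As drawn, from left to right, this step is a cheletropic loss of sulfur dioxide from a 2,7-dihydrothiepine 1,1-dioxide to a hexa-1,3,5-triene whose middle double bond is cis along the chain.

The reactant is a seven-membered ring of six carbons and one sulfur. S6 carries two oxygens, each by a double bond, and its two ring neighbours are the methylene carbons C9 and C10. The ring's two carbon-carbon double bonds are C2-C4 and C8-C5, and the single bond C5-C2 links them. C2, C5 and C8 each bear one hydrogen. C4 bears no hydrogen: its third carbon neighbour, beside C2 and C9, is the carbonyl carbon of a propanoyl group, an open-chain ketone unit ending in an ethyl group.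

Two molecules stand on the product side. One is sulfur dioxide, in which S6 is bonded to its two oxygens and to nothing else. The other is the open-chain triene, a ketone with six carbons in its triene chain. C2-C4 and C8-C5 each drop to a single bond. C9 and C10 are the two ends of that chain, each a methylene carbon, and C4 stands next to C9 with the propanoyl group on it.

Both levels are run on one set of geometries, from B3LYP-D3(BJ)/def2-SVP; by reaction energy is meant the difference between the separate, relaxed molecules of the two sides; the comparison is of electronic energies in the gas phase. The reaction energy of this step is 17.7 kcal/mol at B3LYP-D3(BJ)/def2-SVP, 23.4 kcal/mol at ωB97M-V/def2-TZVP; the shift is +5.7 kcal/mol. In this class, with 137 steps counted, shifts run from +5.3 kcal/mol to +8.6 kcal/mol in eight cases of ten, with a median of +7.2 kcal/mol; this step, one of those counted, lies inside that span. With a further step of this class in hand, the reaction energy at ωB97M-V/def2-TZVP is estimated as the one at B3LYP-D3(BJ)/def2-SVP plus 7.2 kcal/mol, usually to within 1.9 kcal/mol, that span's farthest reach from its median; what the margin covers is the shift's spread among the counted steps, not the error of either level. Applied to this step, the rule turns 17.7 kcal/mol into 24.9 kcal/mol (plus 7.2 kcal/mol), where ωB97M-V/def2-TZVP gives 23.4 kcal/mol, 1.5 kcal/mol away, inside the margin.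

How often such an estimate holds was counted on some computed cases of the class; for further cases it may hold less often.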